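Start with the drawing, and read off the groups on the labelled atoms: `O=[c:9]1[o:4][c:3](-c2cccc(Cl)c2)[n:8][n:5]1C1CC1>>O=[C:9]=[O:4].Clc1cccc([C:3]#[N+:8][N-:5]C2CC2)c1`. As drawn, from left to right, this step is a loss of carbon dioxide from a 1,3,4-oxadiazol-2(3H)-one to a nitrile imine. What sits on the ring of the reactant, `O=[c:9]1[o:4][c:3](-c2cccc(Cl)c2)[n:8][n:5]1C1CC1`? C3 carries a phenyl ring with a chlorine meta to the point of attachment, N5 carries a cyclopropyl group, and C9 carries an exocyclic oxygen as a carbonyl group. O4 and N8 bear no substituent. The heterocycle is a five-membered ring, and you can trace it from the labels: C9 is bonded to O4 and N5, O4 to C3, C3 to N8, and N8 to N5. Which bonds must break? Two of them, C3-O4 and N5-C9. Both lie in the ring, so cutting them opens it in two places and gives you two separate molecules. What is new in them? The first is `O=[C:9]=[O:4]`, where C9-O4 rises to a double bond and C9 now bears two doubly bonded oxygens, O4 and the former carbonyl oxygen. The second is `Clc1cccc([C:3]#[N+:8][N-:5]C2CC2)c1`, an open chain. There C3-N8 is drawn as a triple bond, with C3 bearing the chlorinated phenyl ring. N8 carries a positive formal charge, and N5 carries a negative formal charge along with its cyclopropyl group. Gas phase, electronic energies, barriers from the reactant at its lowest located minimum; the geometries come from B3LYP-D3(BJ)/def2-SVP. Between M06-2X/def2-TZVP and ωB97M-V/def2-TZVP this step's barrier moves by +1.4 kcal/mol: from 61.0 kcal/mol to 62.4 kcal/mol. That move has a median of +0.9 kcal/mol in its class (111 steps computed alike) and runs from +0.5 kcal/mol to +1.5 kcal/mol in eight of ten: this step lies inside that span. The barrier at ωB97M-V/def2-TZVP of a next step computed alike is estimated by its barrier at M06-2X/def2-TZVP with the class's median added, give or take 0.6 kcal/mol: no fewer than eight of ten counted steps lay within the allowance. This step's own barriers, 61.0 kcal/mol at M06-2X/def2-TZVP and 62.4 kcal/mol at ωB97M-V/def2-TZVP, differ by 1.4 kcal/mol; once the median is added the distance is 0.5 kcal/mol (the sum: 61.9 kcal/mol): within the allowance. None of the 111 steps counted is this step.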